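The step is drawn as `C[O:3][C:5](C)(O)[C:7](C)=[O:4]>>C[O:3][C:7]1(C)[O:4][C:5]1(C)O`, and two neighbouring carbons carry its reacting groups: C5 bears the methoxy oxygen O3, a hydroxyl group and a methyl group, while C7, bonded to C5, bears a methyl group and the carbonyl oxygen O4. The steps of one class all share one pattern of changing bonds between the same elements; in this step two carbon-oxygen bonds form, a carbon-oxygen bond breaks and a carbon-oxygen double bond becomes a single bond; the members are steps that start from one molecule, taken from two public data sets and computed anew. The sorting looks at the changing bonds and at which of them share an atom, at nothing beyond in the molecule; the members hold up to 10 non-hydrogen atoms. The reactant `C[O:3][C:5](C)(O)[C:7](C)=[O:4]` is an open-chain hemiketal: C5 is its hemiketal carbon, and C7 is the ketone carbon attached to it. The methoxy oxygen O3 changes carbons: C5-O3 breaks and C7-O3 forms. The carbonyl oxygen O4 takes up a bond to the neighbouring carbon: C5-O4 forms, and C7-O4 drops to a single bond. At the saddle point the reacting atoms O3, C5, C7 and O4 form a ring of four atoms. The product `C[O:3][C:7]1(C)[O:4][C:5]1(C)O` is an epoxide, and what is new in it is a three-membered ring of C5, C7 and O4. In this ring C7 now bears the methoxy oxygen O3 and a methyl group, and C5 bears the hydroxyl group and a methyl group. Counted from the minimum at the reactant end of the path: electronic energies, gas phase, geometries from B3LYP-D3(BJ)/def2-SVP throughout. This step's barrier reads 47.7 kcal/mol at B3LYP/def2-SVP and 47.8 kcal/mol at B3LYP-D3(BJ)/def2-SVP, a move by +0.1 kcal/mol. Among the 72 steps of its class computed alike the median move is -0.2 kcal/mol; between -0.8 kcal/mol and +0.4 kcal/mol lie eight of ten: this step lies inside that span. In the median the class hardly moves, by -0.2 kcal/mol: what matters is the allowance; what carries over to a next step computed alike is the barrier at B3LYP/def2-SVP plus the class's median, with an allowance of 0.6 kcal/mol, as an estimate of the barrier at B3LYP-D3(BJ)/def2-SVP: of the steps counted, eight of ten or more bear that out. If nothing is added, this step's barrier at B3LYP/def2-SVP is 0.1 kcal/mol off the one at B3LYP-D3(BJ)/def2-SVP; with the median added the sum reads 47.5 kcal/mol and misses by 0.3 kcal/mol: within the allowance; here the barrier at B3LYP/def2-SVP taken as it is lies nearer than the sum. This step is one of the 72 steps counted.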